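`CC(C)[N+:7](=[CH2:6])[C-:1](C#N)[C:9](C(F)F)=[O:4]`

Look first at what hangs on the reacting atoms. C6 is a bare methylene end, double-bonded to N7, and N7 also carries an isopropyl group and the formal plus charge. C1 carries the formal minus charge and a cyano group, and it is bonded to both N7 and C9. C9 is a carbonyl carbon, with O4 on it and a difluoromethyl group as its other substituent. Read along the bonds, the atoms run O4, C9, C1, N7, C6, with the carbonyl oxygen at one end of that chain and the methylene end at the other.

The step as drawn is `CC(C)[N+:7](=[CH2:6])[C-:1](C#N)[C:9](C(F)F)=[O:4]>>CC(C)[N:7]1[CH2:6][O:4][C:9](C(F)F)=[C:1]1C#N`. As drawn, from left to right, this step is a ring closure of an acyl azomethine ylide to a 4-oxazoline. C6-O4 forms and closes a ring of five atoms: N7, C6, O4, C9 and C1. In the drawn product, C1-C9 rises to a double bond. N7-C6 drops to a single bond, and C9-O4 drops to a single bond.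

The saddle point and the minima on both sides were optimised at B3LYP-D3(BJ)/def2-SVP in the gas phase, and every other level here is a single point on those same structures. How high is the barrier to this closure? What number does each of the other levels give for it, and how far does each stand from the geometry's own level? What happens to the reaction energy across the same levels?

Unless something else is named, an energy here is an electronic energy at B3LYP-D3(BJ)/def2-SVP in the gas phase and a barrier is counted from the reactant at its lowest located minimum. For the closure itself, the calculation arrives at a barrier of 9.2 kcal/mol in electronic energy above the reactant at its lowest located minimum at B3LYP-D3(BJ)/def2-SVP in the gas phase.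

The first single point on these structures comes out at a barrier of 8.3 kcal/mol in electronic energy above the reactant at its lowest located minimum at B3LYP-D3(BJ)/6-31G(d)//B3LYP-D3(BJ)/def2-SVP in the gas phase. The second brings a barrier of 9.4 kcal/mol in electronic energy above the reactant at its lowest located minimum at M06-2X/6-31G(d)//B3LYP-D3(BJ)/def2-SVP in the gas phase. Next in the round stands a barrier of 10.5 kcal/mol in electronic energy above the reactant at its lowest located minimum at M06-2X/def2-TZVP//B3LYP-D3(BJ)/def2-SVP in the gas phase. The fourth single point has a barrier of 8.4 kcal/mol in electronic energy above the reactant at its lowest located minimum at PBE0-D3(BJ)/def2-TZVP//B3LYP-D3(BJ)/def2-SVP in the gas phase. The round ends with a barrier of 8.8 kcal/mol in electronic energy above the reactant at its lowest located minimum at ωB97X-D/def2-TZVP//B3LYP-D3(BJ)/def2-SVP in the gas phase.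

Now the energy of the whole step, from the open form to the ring. The geometry's own level has a reaction energy of -2.3 kcal/mol in electronic energy between the reactant and the product, each at its lowest located minimum at B3LYP-D3(BJ)/def2-SVP in the gas phase. In the same order of single points, the first gives a reaction energy of -3.2 kcal/mol in electronic energy between the reactant and the product, each at its lowest located minimum at B3LYP-D3(BJ)/6-31G(d)//B3LYP-D3(BJ)/def2-SVP in the gas phase. The second gives a reaction energy of -8.0 kcal/mol in electronic energy between the reactant and the product, each at its lowest located minimum at M06-2X/6-31G(d)//B3LYP-D3(BJ)/def2-SVP in the gas phase. The third comes to a reaction energy of -6.6 kcal/mol in electronic energy between the reactant and the product, each at its lowest located minimum at M06-2X/def2-TZVP//B3LYP-D3(BJ)/def2-SVP in the gas phase. The fourth stands at a reaction energy of -6.4 kcal/mol in electronic energy between the reactant and the product, each at its lowest located minimum at PBE0-D3(BJ)/def2-TZVP//B3LYP-D3(BJ)/def2-SVP in the gas phase. The fifth has a reaction energy of -6.8 kcal/mol in electronic energy between the reactant and the product, each at its lowest located minimum at ωB97X-D/def2-TZVP//B3LYP-D3(BJ)/def2-SVP in the gas phase.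

That leaves the barrier at each single point set against the geometry's own level. Beginning with the first, going from B3LYP-D3(BJ)/def2-SVP to B3LYP-D3(BJ)/6-31G(d)//B3LYP-D3(BJ)/def2-SVP, in electronic energy in the gas phase, moves the barrier, counted from the reactant at its lowest located minimum, by 0.9 kcal/mol: the two values count as about the same. For the second, going from B3LYP-D3(BJ)/def2-SVP to M06-2X/6-31G(d)//B3LYP-D3(BJ)/def2-SVP, in electronic energy in the gas phase, moves the barrier, counted from the reactant at its lowest located minimum, by 0.2 kcal/mol: the two values count as about the same. For the third, going from B3LYP-D3(BJ)/def2-SVP to M06-2X/def2-TZVP//B3LYP-D3(BJ)/def2-SVP, in electronic energy in the gas phase, raises the barrier, counted from the reactant at its lowest located minimum, by 1.3 kcal/mol. For the fourth, going from B3LYP-D3(BJ)/def2-SVP to PBE0-D3(BJ)/def2-TZVP//B3LYP-D3(BJ)/def2-SVP, in electronic energy in the gas phase, moves the barrier, counted from the reactant at its lowest located minimum, by 0.8 kcal/mol: the two values count as about the same. And for the fifth, going from B3LYP-D3(BJ)/def2-SVP to ωB97X-D/def2-TZVP//B3LYP-D3(BJ)/def2-SVP, in electronic energy in the gas phase, moves the barrier, counted from the reactant at its lowest located minimum, by 0.4 kcal/mol: the two values count as about the same.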